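`[C@@H](C)(NC(=O)c1[nH][cH:1][c:3]([c:6]1[CH3:4])-[c:2]1[c:5]2[cH:7]cc(C(F)(F)F)cc2n(C)[n:9]1)c1cc(on1)C`

We begin with what flanks C2-C3, writing the whole molecule on the board: `[C@@H](C)(NC(=O)c1[nH][cH:1][c:3]([c:6]1[CH3:4])-[c:2]1[c:5]2[cH:7]cc(C(F)(F)F)cc2n(C)[n:9]1)c1cc(on1)C`

Around C2-C3, C5 belongs to a fused ring, N9 is bare, C6 bears a methyl group and C1 bears a hydrogen. We mark C2 on the pyrazole part of the indazole and C3 on the pyrrole ring, and we keep the amide arm and the far isoxazole in view. What happens here is a turn about the bond between two aromatic rings, through the flat form. In the flat form C5 lines up with C1, and N9 with C6. The origin of both geometries and energies is OrbMol v2 (a neural network potential). Before we read the calculation, we set down the forecast made from the drawing alone.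

The forecaster saw the bond C2-C3 join a pair of electron-rich rings, the pyrrole and the pyrazole part of the indazole, and took conjugation to favour flatness. Rings of that size splay their outer bonds widely, and the forecaster reckoned that this kept neighbouring groups further apart than in a biaryl of larger rings. In this passage the peri hydrogen H7 pointed towards H1 on C1, a contact judged real but modest, while N9 carried only a lone pair and faced the methyl on C6 with little repulsion, the methyl being free to turn H4 away from it. The opposite flat form, pressing H7 against the methyl, looked far worse, and this one was judged the easy passage. The forecaster therefore pictured a shallow double well with a modest twist, set by the balance of those contacts against conjugation. Crossing the plane seemed to cost only residual strain, partly repaid by gained conjugation, which pointed to a very small barrier. The amide, the remote isoxazole side chain and the trifluoromethyl group were treated as spectators.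

Now we turn to the calculation. At the top the twist about C2-C3 comes to 0°; it is about 35° at the outset and about 35° at the finish. At the top the torsion C5-C2-C3-C6 comes to 180°. The guess for the twist at the start, 31°, lay about 4° too narrow. The potential mimics ωB97M-V in def2-TZVPD. We walk round the ring edges next. Where C5 passes C1, H7···H1 closes to 2.01 Å at the top. At the top, where N9 meets C6, N9···H4 is down to 2.28 Å. We check the frame as well. C2-C3 stays at 1.46 Å throughout, and the angle N9-C2-C3 keeps the value 122° from start to end. The measure is gas-phase electronic energy, from the starting form. We put a 1.6 kcal/mol barrier on the board. The barrier rests on a single starting conformer. For the barrier the guess stood at 0.9 kcal/mol, 0.7 kcal/mol too low. The end minus the start comes to 0.0 kcal/mol, and the two count as level. Only this passage was computed, not the one that brings C5 past C6.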